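In `[CH:2]#[N+:5][O-:8].CO[C:1]1=[CH:4]CCCC1>>CO[C@:1]12CCCC[C@H:4]1[CH:2]=[N:5][O:8]2`, the bonds that have to be made are C2-C4 and O8-C1. The step drawn here, read from left to right, is a 1,3-dipolar cycloaddition of a nitrile oxide to an alkene.

The partner on the left is a chain of three heavy atoms, C2, N5 and O8. C2 carries one hydrogen and a triple bond to N5. N5 has a formal positive charge, and O8, joined to N5 by a single bond, has a formal negative charge. The partner on the right is a six-membered carbon ring with one double bond, between C1 and C4. C1 carries a methoxy group and C4 carries one hydrogen. The other four ring atoms are methylene groups, and none of their bonds changes.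

The drawing fixes the pairing. C2 joins C4, the ring carbon with the hydrogen, and O8 joins C1, the ring carbon with the methoxy group. C2-N5 drops from a triple to a double bond, and C4-C1 drops to a single bond. N5-O8 is drawn as a single bond on both sides of the arrow, and the two formal charges are gone from the drawn product.

What is new in the product is a five-membered ring of C1, C4, C2, N5 and O8, fused to the six-membered carbon ring at C1 and C4. C1 now bears both the methoxy group and O8, and it has no hydrogen. C4 keeps its hydrogen and now bears C2. C2 keeps its hydrogen and stands double-bonded to N5. C1 and C4 are both drawn as defined stereocentres.

Geometries from B3LYP-D3(BJ)/def2-SVP; on them electronic energies in the gas phase, barriers from the separated molecules. From M06-2X/def2-TZVP to ωB97M-V/def2-TZVP this step's barrier goes from 19.1 kcal/mol to 17.4 kcal/mol: by -1.7 kcal/mol. For that change the class's median is -3.1 kcal/mol over 1,453 steps computed alike; eight of ten lie between -3.7 kcal/mol and -2.2 kcal/mol; this step lies over the upper end of that span. What to allow for on a next step of this class computed alike: 0.9 kcal/mol around the barrier at M06-2X/def2-TZVP with the class's median added, as in eight of ten or more of these steps. For this step the sum is 16.0 kcal/mol and the barrier at ωB97M-V/def2-TZVP 17.4 kcal/mol: 1.4 kcal/mol apart, outside the allowance.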